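Across `CN(C)C(=O)[C:2]1=[CH:6][CH2:5][C:4]1=O>>CN(C)C(=O)[C:2]([CH:6]=[CH2:5])=[C:4]=O`, the bond that has to be broken is C4-C5, and no pair of atoms that starts unbonded ends up bonded. What has to be made are two double bonds from single ones: C4-C2 rises to a double bond and C6-C5 rises to a double bond, while C2-C6 drops to a single bond. As drawn, from left to right, this step is an electrocyclic ring opening of a cyclobutenone to a vinylketene.

The reactant, `CN(C)C(=O)[C:2]1=[CH:6][CH2:5][C:4]1=O`, is a four-membered all-carbon ring that holds a ketone and a ring double bond. The ring runs from C2 through C6 and C5 to C4 and closes back on C2. C4 is the ketone carbon, with its oxygen doubly bonded and with C2 and C5 as its two carbon neighbours. C2 is a ring alkene carbon with no hydrogen, and it carries the dimethylamide group, attached through the amide carbonyl carbon. C6 is the other alkene carbon and bears one hydrogen. C5 is the saturated ring carbon, a methylene between C6 and C4. C4-C5 and C2-C6 are the two ring bonds that share no atom; C4-C2 and C6-C5 are the remaining two. The dimethylamide group lies outside the bonds that change, and its carbonyl carbon, nitrogen and two methyl groups are unchanged across the arrow.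

The product, `[CH2:5]=[CH:6][C:2](=[C:4]=O)C(=O)N(C)C`, has no ring. New in it are the ketene unit, with C2 doubly bonded to C4 and C4 doubly bonded to its oxygen, and a vinyl group, in which C5 is a methylene end doubly bonded to C6. C2 now bears the dimethylamide group, the vinyl group through C6, and the ketene carbon C4.

Both barriers are electronic energies in the gas phase, counted from the reactant at its lowest located minimum, on geometries from B3LYP-D3(BJ)/def2-SVP. This step's barrier reads 25.2 kcal/mol at B3LYP-D3(BJ)/def2-SVP and 27.3 kcal/mol at ωB97M-V/def2-TZVP, a move by +2.1 kcal/mol. Its class, 578 steps computed alike, has a median of +3.4 kcal/mol for that change, with eight of ten from +2.4 kcal/mol to +4.4 kcal/mol: this step lies under the lower end of that span. In eight of ten or more of these steps the class's median, added to the barrier at B3LYP-D3(BJ)/def2-SVP, gave the barrier at ωB97M-V/def2-TZVP to within 1.0 kcal/mol: on a next step of the class computed alike allow for that much. This step's own sum, 28.6 kcal/mol, misses its barrier at ωB97M-V/def2-TZVP by 1.3 kcal/mol: more than the allowance.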